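In `CCC[CH2:5][C:7][O:4]C>>CCC/[CH:5]=[CH:7]\[O:4]C`, the bond H5-C7 has to form and the bond H5-C5 has to break. As drawn, from left to right, this step is a 1,2-shift of hydrogen in a singlet carbene. On the left, C7 is the divalent carbon, with two neighbours: the methoxy oxygen O4 and C5. C5 carries H5, a second hydrogen and the propyl chain. On the right, C7 holds three neighbours, namely O4, C5 and the former H5, while C5 keeps its second hydrogen and the propyl chain. C5-C7 rises to a double bond, and as drawn the propyl chain and the methoxy group stand on the same side of it. One hydrogen has thus changed its carbon, and the carbon skeleton stays as it was.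

How high is the saddle point between these two structures? How much energy separates the two sides? And how far do these numbers differ from one level of theory to another?

The saddle point and the minima on both sides were optimised at B3LYP-D3(BJ)/def2-SVP in the gas phase, and each other level named here is a single point on those geometries. What follows is electronic energy at B3LYP-D3(BJ)/def2-SVP in the gas phase wherever nothing else is named, with each barrier counted from the reactant at its lowest located minimum.

The shifts come first, beginning with the two other basis sets under the functional of the geometry's own level. Set against B3LYP-D3(BJ)/def2-SVP, B3LYP-D3(BJ)/6-31G(d)//B3LYP-D3(BJ)/def2-SVP raises the barrier, counted from the reactant at its lowest located minimum, by 2.6 kcal/mol, both in electronic energy in the gas phase. Set against B3LYP-D3(BJ)/def2-SVP, B3LYP-D3(BJ)/def2-TZVP//B3LYP-D3(BJ)/def2-SVP moves the barrier, counted from the reactant at its lowest located minimum, by 0.9 kcal/mol, which counts as about the same, both in electronic energy in the gas phase. A second functional comes next, with two basis sets that have already appeared. Set against B3LYP-D3(BJ)/def2-SVP, PBE0-D3(BJ)/def2-SVP//B3LYP-D3(BJ)/def2-SVP lowers the barrier, counted from the reactant at its lowest located minimum, by 1.8 kcal/mol, both in electronic energy in the gas phase. Set against B3LYP-D3(BJ)/def2-SVP, PBE0-D3(BJ)/def2-TZVP//B3LYP-D3(BJ)/def2-SVP lowers the barrier, counted from the reactant at its lowest located minimum, by 1.1 kcal/mol, both in electronic energy in the gas phase. A third functional remains, with one basis set. Set against B3LYP-D3(BJ)/def2-SVP, ωB97X-D/def2-TZVP//B3LYP-D3(BJ)/def2-SVP moves the barrier, counted from the reactant at its lowest located minimum, by 0.8 kcal/mol, which counts as about the same, both in electronic energy in the gas phase.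

Now the barriers themselves, in the same order of levels. With the saddle point and the minima on both sides kept as optimised at B3LYP-D3(BJ)/def2-SVP, the barrier in electronic energy above the reactant at its lowest located minimum in the gas phase comes to 20.5 kcal/mol at B3LYP-D3(BJ)/def2-SVP, 23.1 kcal/mol at B3LYP-D3(BJ)/6-31G(d), 21.4 kcal/mol at B3LYP-D3(BJ)/def2-TZVP, 18.7 kcal/mol at PBE0-D3(BJ)/def2-SVP, 19.4 kcal/mol at PBE0-D3(BJ)/def2-TZVP and 21.3 kcal/mol at ωB97X-D/def2-TZVP.

The last question concerns the two ends of the step, the divalent carbon on the left and the product with its C5-C7 double bond on the right. The calculation arrives at a reaction energy in electronic energy between the separate, relaxed molecules of the two sides at B3LYP-D3(BJ)/def2-SVP in the gas phase that comes to -42.6 kcal/mol. The two other basis sets of that opening level bring a reaction energy in electronic energy between the separate, relaxed molecules of the two sides at B3LYP-D3(BJ)/6-31G(d)//B3LYP-D3(BJ)/def2-SVP in the gas phase that comes to -42.1 kcal/mol and a reaction energy in electronic energy between the separate, relaxed molecules of the two sides at B3LYP-D3(BJ)/def2-TZVP//B3LYP-D3(BJ)/def2-SVP in the gas phase that comes to -41.7 kcal/mol. Then stand a reaction energy in electronic energy between the separate, relaxed molecules of the two sides at PBE0-D3(BJ)/def2-SVP//B3LYP-D3(BJ)/def2-SVP in the gas phase that comes to -43.3 kcal/mol and a reaction energy in electronic energy between the separate, relaxed molecules of the two sides at PBE0-D3(BJ)/def2-TZVP//B3LYP-D3(BJ)/def2-SVP in the gas phase that comes to -42.2 kcal/mol. The sixth level closes the series with a reaction energy in electronic energy between the separate, relaxed molecules of the two sides at ωB97X-D/def2-TZVP//B3LYP-D3(BJ)/def2-SVP in the gas phase that comes to -40.6 kcal/mol.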